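How much does the barrier of this step depend on the level of theory?

Begin with the groups on the reacting atoms, as the step is drawn: `C[c:4]1o[c:9](C)[cH:7][cH:8]1.C/[N:3]=[CH:1]/c1ccoc1>>C[C@:4]12O[C@:9](C)([CH:7]=[CH:8]1)[N:3](C)[C@@H:1]2c1ccoc1`. In `C[c:4]1[cH:8][cH:7][c:9](C)o1`, C4 and C9 each carry a methyl group and are each bonded to the ring oxygen, while C8 and C7 beside them carry hydrogen. In `C/[N:3]=[CH:1]/c1ccoc1`, N3 carries a methyl group, and C1 carries one hydrogen and a furan ring. The drawing also tells you which bonds change: C4-C1 and C9-N3 form, C4-C8, C7-C9 and C1-N3 each drop to a single bond, and C8-C7 rises to a double bond. The step drawn here, read from left to right, is a hetero-Diels-Alder reaction of a diene with a heterodienophile.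

The saddle point and the minima on both sides were optimised at B3LYP-D3(BJ)/def2-SVP, and every other level here is a single point on those geometries. At the saddle point the reacting atoms form a ring of six atoms, and the shape is endo. Three questions are open. How high is the barrier at each level? What does the reaction energy come to at each? And how far does each barrier lie from the one at the level that found the geometry?

The setting, unless another is named: electronic energy, B3LYP-D3(BJ)/def2-SVP, the gas phase, with a barrier measured from the separated molecules.

The optimised saddle point carries a barrier of 28.9 kcal/mol at B3LYP-D3(BJ)/def2-SVP in the gas phase, in electronic energy, above the separated molecules. Next comes a barrier of 41.0 kcal/mol at B3LYP/def2-SVP//B3LYP-D3(BJ)/def2-SVP in the gas phase, in electronic energy, above the separated molecules. Moving to another functional, the calculation has a barrier of 25.3 kcal/mol at PBE0-D3(BJ)/def2-SVP//B3LYP-D3(BJ)/def2-SVP in the gas phase, in electronic energy, above the separated molecules. Keeping that functional and changing the basis set brings a barrier of 28.9 kcal/mol at PBE0-D3(BJ)/def2-TZVP//B3LYP-D3(BJ)/def2-SVP in the gas phase, in electronic energy, above the separated molecules. Two levels remain. One of them yields a barrier of 29.0 kcal/mol at M06-2X/6-311+G(d,p)//B3LYP-D3(BJ)/def2-SVP in the gas phase, in electronic energy, above the separated molecules. The final one yields a barrier of 30.4 kcal/mol at ωB97M-V/def2-TZVP//B3LYP-D3(BJ)/def2-SVP in the gas phase, in electronic energy, above the separated molecules.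

Now the other end of the step, the product `CN1[C@H](c2ccoc2)[C@]2(C)C=C[C@@]1(C)O2`. What does it come to against the two separate molecules? The optimised minima give a 3.5 kcal/mol reaction energy at B3LYP-D3(BJ)/def2-SVP in the gas phase, in electronic energy, between the separate, relaxed molecules of the two sides. The next level has a 15.7 kcal/mol reaction energy at B3LYP/def2-SVP//B3LYP-D3(BJ)/def2-SVP in the gas phase, in electronic energy, between the separate, relaxed molecules of the two sides. The level after that brings a -4.8 kcal/mol reaction energy at PBE0-D3(BJ)/def2-SVP//B3LYP-D3(BJ)/def2-SVP in the gas phase, in electronic energy, between the separate, relaxed molecules of the two sides, and its partner with the other basis set brings a -0.1 kcal/mol reaction energy at PBE0-D3(BJ)/def2-TZVP//B3LYP-D3(BJ)/def2-SVP in the gas phase, in electronic energy, between the separate, relaxed molecules of the two sides. The two remaining levels close the series with a -1.3 kcal/mol reaction energy at M06-2X/6-311+G(d,p)//B3LYP-D3(BJ)/def2-SVP in the gas phase, in electronic energy, between the separate, relaxed molecules of the two sides and a -2.2 kcal/mol reaction energy at ωB97M-V/def2-TZVP//B3LYP-D3(BJ)/def2-SVP in the gas phase, in electronic energy, between the separate, relaxed molecules of the two sides.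

That leaves the shifts in the barrier, level by level, in the same order. Starting again at the top, set against B3LYP-D3(BJ)/def2-SVP, B3LYP/def2-SVP//B3LYP-D3(BJ)/def2-SVP raises the barrier, counted from the separated molecules, by 12.1 kcal/mol; both barriers are in electronic energy in the gas phase. For the next level, set against B3LYP-D3(BJ)/def2-SVP, PBE0-D3(BJ)/def2-SVP//B3LYP-D3(BJ)/def2-SVP lowers the barrier, counted from the separated molecules, by 3.6 kcal/mol; both barriers are in electronic energy in the gas phase. With the other basis set, set against B3LYP-D3(BJ)/def2-SVP, PBE0-D3(BJ)/def2-TZVP//B3LYP-D3(BJ)/def2-SVP moves the barrier, counted from the separated molecules, by 0.0 kcal/mol: the two values count as about the same; both barriers are in electronic energy in the gas phase. Turning to the two levels that remain, set against B3LYP-D3(BJ)/def2-SVP, M06-2X/6-311+G(d,p)//B3LYP-D3(BJ)/def2-SVP moves the barrier, counted from the separated molecules, by 0.1 kcal/mol: the two values count as about the same; both barriers are in electronic energy in the gas phase. And for the final one, set against B3LYP-D3(BJ)/def2-SVP, ωB97M-V/def2-TZVP//B3LYP-D3(BJ)/def2-SVP raises the barrier, counted from the separated molecules, by 1.5 kcal/mol; both barriers are in electronic energy in the gas phase.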